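Notes to self on one azide and two alkynes. Read the drawing: `C=C[N:2]=[N+:8]=[N-:7].c1cncc(C[C:3]#[CH:4])c1>>C=C[n:2]1[n:8][n:7][c:3](Cc2cccnc2)[cH:4]1`. On the azide `C=C[N:2]=[N+:8]=[N-:7]`, N2 carries the vinyl group and N7 is the terminal nitrogen. On the alkyne, C4 carries a hydrogen and C3 carries a methylene group. That methylene holds the 3-pyridyl ring in `[CH:4]#[C:3]Cc1cccnc1` and the trifluoromethoxy group in `[CH:4]#[C:3]COC(F)(F)F`. Two bonds form, N2-C4 and N7-C3, and N2, N8, N7, C3 and C4 end up in one ring.

The one change is the group on that methylene. It sits on no atom that gains a bond: the methylene stands next to C3, and the group stands one atom beyond it. The vinyl azide is the same in both reactions.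

The forecaster reasoned that neither group was conjugated with the triple bond, and that both would act mainly through induction across the methylene. The forecaster judged the trifluoromethoxy group a strong inductive acceptor that would pull electron density out of the alkyne. That pull should lower the unoccupied orbital of the alkyne and make it a better partner for the azide. The 3-pyridyl ring was expected to be close to neutral behind its methylene. A contact between that ring and the vinyl azide might give back part of the difference, but the forecaster judged such a contact small. The forecaster concluded that the trifluoromethoxy member would have the lower barrier, and it guessed how wide the gap would be.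

What follows is electronic energy at ωB97M-V/def2-TZVP on geometries from B3LYP-D3(BJ)/def2-SVP in the gas phase, with each barrier counted from the separated molecules, wherever nothing else is named. The blind forecast that the trifluoromethoxy member would have the lower barrier holds: the barrier in electronic energy above the separated molecules at ωB97M-V/def2-TZVP//B3LYP-D3(BJ)/def2-SVP in the gas phase for the 3-pyridyl member, 20.7 kcal/mol, is higher than that for the trifluoromethoxy member, 18.4 kcal/mol. Concerning the margin, the blind forecast of 1.2 kcal/mol for the gap by which the trifluoromethoxy member would lie below the other, both barriers taken in electronic energy above the separated molecules at ωB97M-V/def2-TZVP//B3LYP-D3(BJ)/def2-SVP in the gas phase, came out 1.1 kcal/mol too small, which counts as a hit. Member against member, the barrier in electronic energy above the separated molecules at ωB97M-V/def2-TZVP//B3LYP-D3(BJ)/def2-SVP in the gas phase of the 3-pyridyl member lies 2.3 kcal/mol above that of the trifluoromethoxy member.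

Now the saddle point of each member, bond by bond. C3 carries the methylene with the changed group. The bond to ask about next is N7-C3. N7-C3 at the transition state of the 3-pyridyl member, 2.16 Å, is shorter than that bond at the transition state of the trifluoromethoxy member, 2.20 Å. The other forming bond is N2-C4, at the alkyne end that carries the hydrogen. Bond orders are Wiberg bond orders in the IAO basis, at B3LYP-D3(BJ)/def2-SVP. The two members are about the same in the N2-C4 distance, the share of its change in bond order that N2-C4 has made and the share of its change in bond order that N7-C3 has made, all at the transition state.

Then each member alone, with its two bonds side by side. N2-C4 at the transition state of the 3-pyridyl member, 2.21 Å, is longer than N7-C3, 2.16 Å. Measured in change of bond order, at the transition state of the 3-pyridyl member, N7-C3 and N2-C4 are about equally far along. Turning to the other group, N2-C4 at the transition state of the trifluoromethoxy member, 2.18 Å, and N7-C3, 2.20 Å, are about the same. By the bond orders, at the transition state of the trifluoromethoxy member, N2-C4 and N7-C3 are about equally far along. On the path as a whole, the transition state is early in both members.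

At the other end of the step stands the triazole, `C=Cn1cc(Cc2cccnc2)nn1` for the 3-pyridyl member and `C=Cn1cc(COC(F)(F)F)nn1` for the trifluoromethoxy member. For the step from end to end, the reaction energy in electronic energy between the separate, relaxed molecules of the two sides at ωB97M-V/def2-TZVP//B3LYP-D3(BJ)/def2-SVP in the gas phase for the 3-pyridyl member, -73.3 kcal/mol, is higher than that for the trifluoromethoxy member, -74.7 kcal/mol. For the final entry in these notes, the barrier in electronic energy above the separated molecules at B3LYP-D3(BJ)/def2-SVP in the gas phase for the 3-pyridyl member, 14.4 kcal/mol, is higher than that for the trifluoromethoxy member, 12.2 kcal/mol.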